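In `CC(C)(C)[S@:6](=O)[O:8][CH2:2][CH:1]=[C:9](C)C>>CC(C)(C)[S@@:6](=O)([C:9](C)(C)[CH:1]=[CH2:2])=[O:8]`, C9-S6 forms and C2-O8 breaks. As drawn, from left to right, this step is a [2,3] rearrangement of an allyl sulfinate to an allyl sulfone. The reactant is the allyl sulfinate `C[C:9](C)=[CH:1][CH2:2][O:8][S@@:6](=O)C(C)(C)C`: S6 bears a tert-butyl group, one doubly bonded oxygen and the singly bonded O8, and O8 is joined to the methylene carbon C2. C2 is bonded to C1, a carbon bearing one hydrogen, and C1 is double-bonded to C9, which carries two methyl groups. The product is the allyl sulfone `[CH2:2]=[CH:1][C:9](C)(C)[S:6](=O)(=[O:8])C(C)(C)C`, in which S6 bears the tert-butyl group, two doubly bonded oxygens and C9. C9 holds two methyl groups, S6 and C1, with no hydrogen on it, and C1 and C2 make up a vinyl group with C2 as its methylene end. C1-C2 rises to a double bond, C9-C1 drops to a single bond, and O8-S6 rises to a double bond. All barriers rest on electronic energies from B3LYP-D3(BJ)/def2-SVP; the zero of every barrier is the reactant at its lowest located minimum; nothing was optimised in a solvent model: the gas-phase geometries are kept, and the energy in such a model is computed on them as they are. The barrier of this step is 27.2 kcal/mol in a conductor-like polarizable continuum model of acetonitrile, 28.5 kcal/mol in the SMD (solvation model based on density) continuum model of acetonitrile, a shift of +1.3 kcal/mol with the change of model. Among the steps counted for the class, 96 in all, the median shift of the barrier is +0.5 kcal/mol; eight of ten lie between +0.3 kcal/mol and +0.9 kcal/mol; this step belongs to those counted and lies above that span. For a further step that belongs to this class, the barrier in the conductor-like model of acetonitrile plus 0.5 kcal/mol serves as the estimate of the one in the SMD model of acetonitrile; the margin on that is 0.4 kcal/mol (so far does the span reach from its median); the margin is on the shift alone, not on how true either model is; at 0.4 kcal/mol the margin is over half of the median's 0.5 kcal/mol: the rule says which way the barrier shifts rather than how far. Carried out on this step, the rule gives 27.2 kcal/mol plus 0.5 kcal/mol, that is 27.7 kcal/mol; in the SMD model of acetonitrile the calculation finds 28.5 kcal/mol, so that 0.8 kcal/mol lies between the two, outside the margin; with nothing added the gap would be 1.3 kcal/mol.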